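The bonds to be made and broken in `COC(=O)[C:6]1([C:2](=[O:3])[N-:5][Br:9])CC1>>COC(=O)[C:6]1([N:5]=[C:2]=[O:3])CC1.[Br-:9]` are three. C6-N5 forms, C6-C2 breaks and N5-Br9 breaks. In the same step C2-N5 rises to a double bond.

The drawing gives the rest of the setting. C6 belongs to a three-membered ring and also carries the ester group. This ring carbon starts out bonded to C2 and ends up bonded to N5. The formal negative charge starts on N5 and ends on the departing bromide.

The step drawn here, read from left to right, is a Hofmann rearrangement of an N-haloamide anion to an isocyanate and a halide ion.

How high is the saddle point between these two ends? From which starting point is that height counted? What becomes of the number when the energy is evaluated by other methods? And where does the step end in energy?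

Any height needs its terms fixed at the outset. The level is ωB97M-V/def2-TZVP//B3LYP-D3(BJ)/ma-def2-SVP (with p functions on hydrogen) in a conductor-like polarizable continuum model of water, the energies are given in electronic energy and a barrier is counted from the reactant at its lowest located minimum, unless something else is named; the geometries were optimised in that medium too. For the saddle point of this step, the calculation finds a barrier of 21.4 kcal/mol in electronic energy above the reactant at its lowest located minimum at ωB97M-V/def2-TZVP//B3LYP-D3(BJ)/ma-def2-SVP (with p functions on hydrogen) in a conductor-like polarizable continuum model of water.

Is the lowest minimum of the reactant the one place to start from? The path has a minimum of its own at its reactant end, and that point offers a second zero. Counted from there, the same saddle point has a barrier of 20.6 kcal/mol in electronic energy above the minimum at the reactant end of the path at ωB97M-V/def2-TZVP//B3LYP-D3(BJ)/ma-def2-SVP (with p functions on hydrogen) in a conductor-like polarizable continuum model of water.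

Now the starting point returns to the lowest minimum, and the method of evaluating the energy becomes the thing that varies. How does the number respond? Keeping the structures of the saddle point and of the minima on both sides as B3LYP-D3(BJ)/ma-def2-SVP (with p functions on hydrogen) gave them, the barrier in electronic energy above the reactant at its lowest located minimum in a conductor-like polarizable continuum model of water is 18.1 kcal/mol at B3LYP-D3(BJ)/ma-def2-SVP (with p functions on hydrogen), 17.2 kcal/mol at B3LYP-D3(BJ)/def2-TZVP, 21.0 kcal/mol at M06-2X/def2-TZVP, 21.1 kcal/mol at ωB97X-D/def2-TZVP and 21.4 kcal/mol at ωB97M-V/def2-TZVP.

One question remains, and it concerns the far side of the saddle point. There lie `COC(=O)C1(N=C=O)CC1` and `[Br-]`, with the ring carbon now bonded to nitrogen and the bromide ion set free.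

The path has a -43.1 kcal/mol reaction energy in electronic energy between the minima at the two ends of the path at B3LYP-D3(BJ)/ma-def2-SVP (with p functions on hydrogen) in a conductor-like polarizable continuum model of water.

The step ends with a -41.0 kcal/mol reaction energy in electronic energy between the minima at the two ends of the path at ωB97M-V/def2-TZVP//B3LYP-D3(BJ)/ma-def2-SVP (with p functions on hydrogen) in a conductor-like polarizable continuum model of water.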